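Look at the two structures with me, and start where the forecaster started. The forecaster thought at once of a dipole adding across a double bond in a single event. It reasoned that two pi bonds would be traded for two sigma bonds, and that the step should therefore release a great deal of energy.

Before we follow that reasoning further, let us fix names. Partner A is `C[C:5]#[N+:4][O-:2]`, which bears O2, N4 and C5, and partner B is `C[C:8](C)=[CH:7]Cl`, which bears C7 and C8. The whole change reads `C[C:5]#[N+:4][O-:2].C[C:8](C)=[CH:7]Cl>>C[C:5]1=[N:4][O:2][C@@H:7](Cl)[C:8]1(C)C`. What can you read off the drawing? C5-C8 forms and O2-C7 forms, and the product `C[C:5]1=[N:4][O:2][C@@H:7](Cl)[C:8]1(C)C` holds a ring of five atoms. C8 carries two methyl groups, C7 carries the chlorine, and C5 carries a methyl group of its own.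

Now back to the expectations. The forecaster reasoned that the two methyl groups should make C8 the more nucleophilic end of the alkene, a premise that is probably mistaken, since they tend to push pi density towards the far carbon, C7. It thought of C5 as the electrophilic end of the dipole, so it expected the carbon-carbon contact to be the tighter of the two at the saddle point. The oxygen end was expected to stay further from its carbon. The forecaster judged the chlorine a mild perturbation. What about the alkyl groups? The forecaster argued that repulsion between the methyl group on C5 and the two on C8 should push the barrier somewhat above the usual range for additions of this kind. It expected the same repulsion to stretch the carbon-carbon distance a little. With long forming bonds and a large release of energy, the forecaster concluded that the transition state should be early.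

Those are four commitments: two lengths, a barrier and a position on the path. Take the geometry to begin with. How close have the two carbons come? The optimised saddle point, where the reacting atoms form a ring of five, has a C5-C8 distance of 2.18 Å at the transition state. On this carbon-carbon contact, the forecast of 2.25 Å for C5-C8 came out 0.07 Å too long, which counts as a hit. And the oxygen end? Here the structure shows an O2-C7 distance of 2.32 Å. The forecast of 2.35 Å for O2-C7 came out 0.03 Å too long, which counts as a hit. For scale, the finished ring has a C5-C8 distance of 1.52 Å at the product end of the path and an O2-C7 distance of 1.39 Å.

Distances are one way to look at a saddle point, and bond orders are another. A word on definitions: the bond orders are of Wiberg's kind, in the IAO basis and the charges are IAO charges, at B3LYP-D3(BJ)/def2-SVP. In that measure, C5-C8 has covered 33% of the way to its product bond order at the transition state, and O2-C7 has covered 22% of the way to its product bond order. Averaged, the two forming bonds have made 28% of their change in bond order on average. Where on the path does that put the saddle point? The blind forecast that the transition state would be early holds: the transition state is early.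

You may also ask how much charge passes between the molecules on the way up. According to the calculation, partner A has taken up 0.04 e of charge at the transition state.

That leaves the energy, and you need the convention before any value: energies are given in electronic energy at ωB97M-V/def2-TZVP//B3LYP-D3(BJ)/def2-SVP in the gas phase, unless something else is named, and a barrier is counted from the separated molecules. What does it cost to bring the two molecules into shape? In the computed splitting, the 21.3 kcal/mol of electronic energy to distort partner A, the 8.6 kcal/mol of electronic energy to distort partner B and the electronic interaction energy of -15.4 kcal/mol between them add up to the barrier of 14.5 kcal/mol in electronic energy above the separated molecules at B3LYP-D3(BJ)/def2-SVP in the gas phase. At the far end of the path stands a reaction energy in electronic energy between the separate, relaxed molecules of the two sides at ωB97M-V/def2-TZVP//B3LYP-D3(BJ)/def2-SVP in the gas phase that comes to -49.3 kcal/mol. And how high is the climb itself? The calculation arrives at a barrier of 18.9 kcal/mol in electronic energy above the separated molecules at ωB97M-V/def2-TZVP//B3LYP-D3(BJ)/def2-SVP in the gas phase. As to that height, the blind forecast of 17.0 kcal/mol for the barrier in electronic energy above the separated molecules at ωB97M-V/def2-TZVP//B3LYP-D3(BJ)/def2-SVP in the gas phase came out 1.9 kcal/mol too low, which counts as a hit.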